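`CC(C)[C:4]#[N+:9][O-:1].C[C:2](C=O)=[CH2:8]`

What has to be known before a barrier for this step can be quoted? Begin with the ring of five reacting atoms at the saddle point: O1, N9, C4, C2 and C8. The nitrile oxide `CC(C)[C:4]#[N+:9][O-:1]` brings O1, N9 and C4 in a row. The aldehyde `C[C:2](C=O)=[CH2:8]` brings C2, which carries a methyl group and the formyl group, and the methylene end C8. Two bonds form, C4-C2 and O1-C8. C4-N9 drops to a double bond and C2-C8 drops to a single bond, and the product is `CC(C)[C:4]1=[N:9][O:1][CH2:8][C@@:2]1(C)C=O`. At the saddle point, the carbonyl of the formyl group is s-trans to the reacting C2-C8 double bond.

Where do the geometries come from? The saddle point and the minima on both sides were optimised at B3LYP-D3(BJ)/def2-SVP in the gas phase; every other level is a single point on those structures. A convention for the energies is needed next: unless something else is named, an energy here is an electronic energy at B3LYP-D3(BJ)/def2-SVP in the gas phase, and a barrier is counted from the separated molecules.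

How does the barrier differ from one level to another? Take the levels by name, starting with the two that share a functional name with the geometry's own level. In the calculation, going from B3LYP-D3(BJ)/def2-SVP to B3LYP/6-31G(d)//B3LYP-D3(BJ)/def2-SVP, in electronic energy in the gas phase, raises the barrier, counted from the separated molecules, by 7.3 kcal/mol (this shift includes the effect of dropping the dispersion correction). What does the triple-zeta single point do? Here going from B3LYP-D3(BJ)/def2-SVP to B3LYP-D3(BJ)/def2-TZVP//B3LYP-D3(BJ)/def2-SVP, in electronic energy in the gas phase, raises the barrier, counted from the separated molecules, by 3.2 kcal/mol. Then come two other level names. For one of them, going from B3LYP-D3(BJ)/def2-SVP to M06-2X/6-311+G(d,p)//B3LYP-D3(BJ)/def2-SVP, in electronic energy in the gas phase, raises the barrier, counted from the separated molecules, by 4.9 kcal/mol. For the other, going from B3LYP-D3(BJ)/def2-SVP to ωB97X-D/def2-SVP//B3LYP-D3(BJ)/def2-SVP, in electronic energy in the gas phase, raises the barrier, counted from the separated molecules, by 3.6 kcal/mol.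

Which numbers stand behind these shifts? The starting value is a barrier in electronic energy above the separated molecules at B3LYP-D3(BJ)/def2-SVP in the gas phase that comes to 6.2 kcal/mol. The single points then yield a barrier in electronic energy above the separated molecules at B3LYP/6-31G(d)//B3LYP-D3(BJ)/def2-SVP in the gas phase that comes to 13.5 kcal/mol. Next in the same order is a barrier in electronic energy above the separated molecules at B3LYP-D3(BJ)/def2-TZVP//B3LYP-D3(BJ)/def2-SVP in the gas phase that comes to 9.4 kcal/mol. The computed value after that is a barrier in electronic energy above the separated molecules at M06-2X/6-311+G(d,p)//B3LYP-D3(BJ)/def2-SVP in the gas phase that comes to 11.1 kcal/mol. The list closes with a barrier in electronic energy above the separated molecules at ωB97X-D/def2-SVP//B3LYP-D3(BJ)/def2-SVP in the gas phase that comes to 9.8 kcal/mol.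

And what separates the two sides of the step? The geometry's own level yields a -35.9 kcal/mol reaction energy in electronic energy between the separate, relaxed molecules of the two sides at B3LYP-D3(BJ)/def2-SVP in the gas phase. The four single points follow in the order used above, beginning with a -30.3 kcal/mol reaction energy in electronic energy between the separate, relaxed molecules of the two sides at B3LYP/6-31G(d)//B3LYP-D3(BJ)/def2-SVP in the gas phase. Then comes a -30.8 kcal/mol reaction energy in electronic energy between the separate, relaxed molecules of the two sides at B3LYP-D3(BJ)/def2-TZVP//B3LYP-D3(BJ)/def2-SVP in the gas phase. The calculation finds a -41.4 kcal/mol reaction energy in electronic energy between the separate, relaxed molecules of the two sides at M06-2X/6-311+G(d,p)//B3LYP-D3(BJ)/def2-SVP in the gas phase. The remaining entry is a -42.6 kcal/mol reaction energy in electronic energy between the separate, relaxed molecules of the two sides at ωB97X-D/def2-SVP//B3LYP-D3(BJ)/def2-SVP in the gas phase.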